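On the left of `O=[N+]([O-])c1ccc([S-:6])cc1.C1CC[CH:1]([Br:7])C1>>O=[N+]([O-])c1ccc([S:6][CH:1]2CCCC2)cc1.[Br-:7]`, S6 carries the negative charge and stands on a benzene ring, with a nitro group para to it. C1 belongs to a five-membered ring, where it carries Br7 and one hydrogen between two ring methylene groups. Two bonds change in the drawing: S6-C1 forms and C1-Br7 breaks.

As drawn, from left to right, this step is a bimolecular nucleophilic substitution of an alkyl halide by an anion.

From these structures alone, the forecaster reasoned that the nitro group would draw the charge of S6 into the ring and leave a weaker nucleophile. It reasoned that sulfur would stay soft and polarizable, and that it would suit the displacement of bromide. A secondary carbon should raise the barrier, but the forecaster thought that the flexible five-membered ring would soften this penalty. The forecaster expected the polar continuum to solvate the charge spread over sulfur, carbon and bromine in the transition state. For the overall energy, the forecaster judged that the new sulfur-carbon bond would be stronger than the carbon-bromine bond. It expected bromide to be a stable, well-solvated anion, but it also thought that the nitro group would reduce the drive by stabilising the sulfur anion.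

Any height needs a convention, and it is this: unless something else is named, an energy here is an electronic energy at ωB97M-V/def2-TZVP on geometries from B3LYP-D3(BJ)/ma-def2-SVP (with p functions on hydrogen) in a conductor-like polarizable continuum model of acetonitrile, and a barrier is counted from the separated molecules; the geometries were optimised in that medium too. On that footing, the calculation arrives at a barrier of 13.9 kcal/mol in electronic energy above the separated molecules at ωB97M-V/def2-TZVP//B3LYP-D3(BJ)/ma-def2-SVP (with p functions on hydrogen) in a conductor-like polarizable continuum model of acetonitrile. As to the height of this climb, the blind forecast of 20.0 kcal/mol for the barrier in electronic energy above the separated molecules at ωB97M-V/def2-TZVP//B3LYP-D3(BJ)/ma-def2-SVP (with p functions on hydrogen) in a conductor-like polarizable continuum model of acetonitrile was 6.1 kcal/mol too high.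

The same saddle point can be counted from another zero. The two partners also meet in a complex at the reactant end of the path, and its minimum is a starting point of its own. From that minimum the saddle point carries a barrier of 19.7 kcal/mol in electronic energy above the complex of the two partners at ωB97M-V/def2-TZVP//B3LYP-D3(BJ)/ma-def2-SVP (with p functions on hydrogen) in a conductor-like polarizable continuum model of acetonitrile.

The level of theory is the next thing to vary, with the structures left as they are. The barrier in electronic energy above the separated molecules in a conductor-like polarizable continuum model of acetonitrile, always with the saddle point and the minima on both sides as optimised at B3LYP-D3(BJ)/ma-def2-SVP (with p functions on hydrogen), comes to 8.7 kcal/mol at B3LYP-D3(BJ)/ma-def2-SVP (with p functions on hydrogen), 9.1 kcal/mol at B3LYP-D3(BJ)/def2-TZVP, 12.8 kcal/mol at PBE0-D3(BJ)/def2-TZVP and 13.9 kcal/mol at ωB97M-V/def2-TZVP.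

There remains the place where the step leads. The path ends with a -22.1 kcal/mol reaction energy in electronic energy between the minima at the two ends of the path at ωB97M-V/def2-TZVP//B3LYP-D3(BJ)/ma-def2-SVP (with p functions on hydrogen) in a conductor-like polarizable continuum model of acetonitrile. The same two minima also give a -18.5 kcal/mol reaction energy in electronic energy between the minima at the two ends of the path at B3LYP-D3(BJ)/ma-def2-SVP (with p functions on hydrogen) in a conductor-like polarizable continuum model of acetonitrile. The two sides, taken apart, show a -25.8 kcal/mol reaction energy in electronic energy between the separate, relaxed molecules of the two sides at ωB97M-V/def2-TZVP//B3LYP-D3(BJ)/ma-def2-SVP (with p functions on hydrogen) in a conductor-like polarizable continuum model of acetonitrile. The blind forecast of -12.0 kcal/mol for the reaction energy in electronic energy between the separate, relaxed molecules of the two sides at ωB97M-V/def2-TZVP//B3LYP-D3(BJ)/ma-def2-SVP (with p functions on hydrogen) in a conductor-like polarizable continuum model of acetonitrile was 13.8 kcal/mol too high.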